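In the carbodiimide `CN=[C:9]=[N:5]C(C)C`, C9 is the central carbon: it has a double bond to N5 and a double bond to a nitrogen that carries a methyl group, and N5 carries an isopropyl group. In the carboxylic acid `C[C:7](=[O:1])[OH:4]`, C7 carries a methyl group, a double bond to O1 and a single bond to O4, and O4 carries H4.

What stands on the other side? One molecule stands there, `C/N=[C:9](/[NH:5]C(C)C)[O:1][C:7](C)=[O:4]`.

The step drawn here, read from left to right, is an addition of a carboxylic acid to a carbodiimide over a ring of six, giving the O-acylisourea.

Which bonds are new, and which are gone? C9-O1 forms, joining the two molecules, and N5-H4 forms. O4-H4 breaks, and H4 passes from O4 to N5. N5-C9 drops to a single bond. In the acid's part, O1-C7 drops to a single bond and C7-O4 rises to a double bond.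

What sits at the reacting atoms in the product? C9 carries O1, N5 and a double bond to the nitrogen with the methyl group. O1 links C9 to C7, and C7 carries a methyl group and a double bond to O4. N5 carries the former H4 and the isopropyl group.

Both levels are run on one set of geometries, from B3LYP-D3(BJ)/def2-SVP; the energies are electronic, in the gas phase; reaction energies are differences between the separate, relaxed molecules of the two sides.

From B3LYP/def2-SVP to B3LYP-D3(BJ)/def2-SVP this step's reaction energy goes from -15.4 kcal/mol to -20.9 kcal/mol: a shift of -5.5 kcal/mol.

For this class (71 counted steps), the same change of level shifts the reaction energy by -5.4 kcal/mol in the median, by -6.2 kcal/mol to -4.8 kcal/mol in eight of ten; this step, not one of those counted, lies inside that span.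

For a further step of this class, its reaction energy at B3LYP/def2-SVP less 5.4 kcal/mol stands for the one at B3LYP-D3(BJ)/def2-SVP, give or take 0.8 kcal/mol, that span's farthest reach from its median; such a margin covers the move from one level to the other and says nothing of the error left at the second.

On this step: -15.4 kcal/mol less 5.4 kcal/mol gives -20.8 kcal/mol; the value computed at B3LYP-D3(BJ)/def2-SVP is -20.9 kcal/mol; the difference, 0.1 kcal/mol, is inside the margin; the rule aside, 5.5 kcal/mol separates the value at B3LYP/def2-SVP from the value at B3LYP-D3(BJ)/def2-SVP.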